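`C/[CH:9]=[N:5]/[C:7](O)=[CH:3]\C`

Notes to self, four-ring closure pair. The atoms that matter are C9, N5, C7 and C3, and at the saddle point they form a ring of four atoms. The open chain is written `C/[CH:9]=[N:5]/[C:7](O)=[CH:3]\C` for the hydroxy member and `C/[CH:3]=[CH:7]\[N:5]=[CH:9]\C` for the hydrogen member. In both, C9-C3 forms and closes the chain to the cyclic products `C[CH:9]1[N:5]=[C:7](O)[CH:3]1C` and `C[CH:3]1[CH:7]=[N:5][CH:9]1C`. Along the way C7-C3 drops to a single bond, C7-N5 rises to a double bond, and C9-N5 drops to a single bond.

What is changed: the group on C7, hydroxy in one case and hydrogen in the other. C7 is one of the four reacting atoms. It takes no part in the new bond itself, but it is the direct neighbour of C3, which does, and both of its ring bonds change order.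

Questions to keep open. What does the swap do to the barrier? How long is the new bond at each saddle point, and how far has it come? Where does each step end in energy?

Convention for the energies: unless something else is named, an energy here is an electronic energy at ωB97M-V/def2-TZVP on geometries from B3LYP-D3(BJ)/def2-SVP in the gas phase, and a barrier is counted from the minimum at the reactant end of the path. On the barrier, going from the hydrogen member to the hydroxy member lowers the barrier in electronic energy above the minimum at the reactant end of the path at ωB97M-V/def2-TZVP//B3LYP-D3(BJ)/def2-SVP in the gas phase by 7.4 kcal/mol, from 43.1 kcal/mol to 35.7 kcal/mol.

Now the saddle points, one quantity at a time. The group sits next to C3. The bond to ask about is C9-C3. In the optimised structures, C9-C3 at the transition state of the hydroxy member, 2.20 Å, is longer than that bond at the transition state of the hydrogen member, 2.14 Å.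

A definition is needed for the next item: by bond order is meant the Wiberg bond order in the IAO basis, at B3LYP-D3(BJ)/def2-SVP. As for the progress of that bond, the share of its change in bond order that C9-C3 has made at the transition state of the hydrogen member, 56%, and that at the transition state of the hydroxy member, 52%, are about the same. On the position along the path, the transition state is central in both members.

Then the end points of the two steps: the reaction energy in electronic energy between the minima at the two ends of the path at ωB97M-V/def2-TZVP//B3LYP-D3(BJ)/def2-SVP in the gas phase for the hydrogen member, 5.5 kcal/mol, is higher than that for the hydroxy member, -5.2 kcal/mol.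

Last item, the barriers at the level of the geometries themselves, for my own comparison with the pair above. The hydrogen member has a 44.2 kcal/mol barrier in electronic energy above the minimum at the reactant end of the path at B3LYP-D3(BJ)/def2-SVP in the gas phase for the hydrogen member. The hydroxy member has a 36.1 kcal/mol barrier in electronic energy above the minimum at the reactant end of the path at B3LYP-D3(BJ)/def2-SVP in the gas phase for the hydroxy member.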